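`CS[C:2](=[S:8])[O:1][CH2:7][CH2:6]c1ncco1`

The ring of six atoms in which the bonds change at the saddle point runs H6, S8, C2, O1, C7, C6, in this reaction: `CS[C:2](=[S:8])[O:1][CH2:7][CH2:6]c1ncco1>>CS[C:2]([SH:8])=[O:1].c1coc([CH:6]=[CH2:7])n1`.

The step drawn here, read from left to right, is a Chugaev elimination.

What is the starting molecule? In `CS[C:2](=[S:8])[O:1][CH2:7][CH2:6]c1ncco1` the central carbon C2 carries three groups: a methylsulfanyl group, the doubly bonded sulfur S8 and the singly bonded oxygen O1. O1 is joined to a two-carbon chain, C7 and then C6, and both of these are methylene carbons. C6 bears H6, a second hydrogen and an oxazole ring. That ring has five atoms, and it is joined to C6 through the ring carbon that stands between its oxygen and its nitrogen.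

Which atoms stand outside the change? The methylsulfanyl group and the oxazole ring keep all their bonds as drawn, on both sides of the reaction.

What happens on the chain? H6 passes from C6 to S8: H6-C6 breaks and H6-S8 forms. C7-O1 breaks as well, and this parts the chain from O1. C6-C7 rises to a double bond. The new molecule is `[CH2:7]=[CH:6]c1ncco1`, a vinyl group on the oxazole ring, with one hydrogen on C6 and two on C7.

What happens at C2? O1-C2 rises to a double bond, and C2-S8 drops to a single bond. The second new molecule is `CS[C:2](=[O:1])[SH:8]`: C2 is now a carbonyl carbon with O1 as its oxygen, and S8 bears the former H6 as a thiol hydrogen.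

In this class one molecule passes through the saddle point; level, geometries and harmonic frequencies: B3LYP-D3(BJ)/def2-SVP, gas phase; both barriers count from the reactant at its lowest located minimum. Vibrations keep half a quantum each even at absolute zero: the zero-point energy; its change on the way to the saddle point goes into the barrier. The barrier goes from 39.5 kcal/mol in electronic energy to 34.2 kcal/mol with zero-point energy: by -5.3 kcal/mol. Over 109 counted reactions of the class: a median of -4.5 kcal/mol, -5.2 kcal/mol to -3.6 kcal/mol for four in five. For a further reaction of the class: its electronic barrier less 4.5 kcal/mol, margin 0.9 kcal/mol: enough in at least four of five counted reactions. Here: 35.0 kcal/mol with the median correction, 34.2 kcal/mol by the calculation: 0.8 kcal/mol apart, inside the margin.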